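`c1(=O)[nH]cnc2c1[c:3]([C:4](=[O:6])[N:8]([CH2:2][c:7]1[cH:9]cccc1)[CH3:5])[cH:1]s2`

Look first at C4-N8, the bond that carries the motion in this molecule: `c1(=O)[nH]cnc2c1[c:3]([C:4](=[O:6])[N:8]([CH2:2][c:7]1[cH:9]cccc1)[CH3:5])[cH:1]s2`. The motion is a rotation about the bond from carbon to nitrogen of a tertiary amide. C4 bears the carbonyl oxygen O6 and hangs from C3 of a thiophene ring, which is fused to a six-membered ring with its own carbonyl beside the amide. N8 bears two groups, the methyl carbon C5 and the methylene carbon C2, and C2 leads through C2-C7 to a phenyl ring. The neural network potential OrbMol v2 provided the geometries and energies. The drawing leaves three matters open for you: the group facing O6, the behaviour of the bond and of N8 along the way, and the fate of the neighbouring groups.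

Which group faces O6? At the start C2 stands on the side of O6, and at the end C5 does. And halfway over? At the saddle point both groups on N8 lean toward O6, one on each face of the carbonyl plane. You can follow this passage in a pair of dihedral angles. The dihedral angle O6-C4-N8-C5 reads 73° at the saddle, against about 180° at the start and about 5° at the end. The dihedral angle O6-C4-N8-C2 reads -57° in the transition structure, against about -10° at the start and about 180° at the end. What does the axis do? C4-N8 is 1.35 Å at the start, 1.42 Å at the saddle and 1.36 Å at the end. And N8 itself? At the start the total of the bond angles around N8 is 359°, at the saddle point about 340°, at the end 360°. Do the neighbouring groups stay still? A turn about C2-C7 comes with the motion. The torsion angle N8-C2-C7-C9 passes from about 135° at the start to 93° in the transition state and to about 130° at the end. On the ring side, the group joined through C4-C3 turns as well. The departure from flat about C4-C3 runs from about 60° at the start to about 25° at the saddle point and to about 60° at the end, while C4-C3 keeps the value 1.50 Å from start to end.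

Now, what does all this cost you? Barriers count from the first minimum, in gas-phase electronic energy, if nothing else is said. Crossing the saddle point takes a barrier of 20.5 kcal/mol in electronic energy. The barrier is that of one starting conformer. The same crossing comes to 21.0 kcal/mol as the free energy of activation at 298 K (Grimme's treatment of low modes). The potential imitates ωB97M-V/def2-TZVPD. And where does the step finish? The end lies at 0.3 kcal/mol in electronic energy against the start, which counts as level, and the free energy of the step at 298 K comes to -0.1 kcal/mol. Only one of the two ways over the top was followed.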